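In the oxazol-2-yl member the reaction is drawn as `[BH3-:8][NH3+:7].CC(C)(c1ncco1)[CH:6]=[O:3]>>[BH2:8][NH2:7].CC(C)(c1ncco1)[CH2:6][OH:3]`. On one side stands `[BH3-:8][NH3+:7]`, with H7 on nitrogen N7 and H8 on boron B8. On the other stands the aldehyde `CC(C)([CH:6]=[O:3])c1ncco1`, whose carbon C6 carries one hydrogen and a double bond to O3. C6 is joined to a quaternary carbon that bears two methyl groups and the ring. In the 2-furyl member the aldehyde is `CC(C)([CH:6]=[O:3])c1ccco1`. In the same step H7-O3 and H8-C6 form while H7-N7 and B8-H8 break.

What is changed? The ring alone. The ring atom bound to the quaternary carbon has a nitrogen and an oxygen as ring neighbours in the oxazol-2-yl member, and a carbon and an oxygen in the 2-furyl member. The change sits on no reacting atom and on no atom next to one: it lies beyond the quaternary carbon.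

What should that do? The forecaster reasoned that the barrier would depend mainly on how readily C6 accepts H8. It reasoned that the ring could reach C6 only inductively and through space. The forecaster judged that the oxazol-2-yl ring would pull harder on C6 than the 2-furyl ring. It also thought that a weak contact of the ring nitrogen with the hydrogens on N7 might help the oxazol-2-yl transition state. The quaternary carbon should weaken both effects. The forecaster expected the lower barrier for the oxazol-2-yl member and guessed a figure for the gap between the two.

Energies are given in electronic energy at ωB97M-V/def2-TZVP//B3LYP-D3(BJ)/def2-SVP in the gas phase and a barrier is counted from the separated molecules, unless something else is named. On the direction of the change: the blind forecast that the oxazol-2-yl member would have the lower barrier holds: the barrier in electronic energy above the separated molecules at ωB97M-V/def2-TZVP//B3LYP-D3(BJ)/def2-SVP in the gas phase for the 2-furyl member, 3.9 kcal/mol, is higher than that for the oxazol-2-yl member, 1.2 kcal/mol. Its size comes next: the blind forecast of 1.2 kcal/mol for the gap by which the oxazol-2-yl member would lie below the other, both barriers taken in electronic energy above the separated molecules at ωB97M-V/def2-TZVP//B3LYP-D3(BJ)/def2-SVP in the gas phase, came out 1.5 kcal/mol too small, which counts as a hit.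

What separates the two barriers, counted from one member to the other? In the calculation, the barrier in electronic energy above the separated molecules at ωB97M-V/def2-TZVP//B3LYP-D3(BJ)/def2-SVP in the gas phase of the oxazol-2-yl member lies 2.7 kcal/mol below that of the 2-furyl member.

How far has each bond come at the saddle point? The bond orders are of Wiberg's kind, in the IAO basis, at B3LYP-D3(BJ)/def2-SVP. Begin at C6, the reacting atom joined to the quaternary carbon. The bonds to ask about there are H8-C6 and B8-H8. B8-H8 and H8-C6 are about equally far along at the transition state of the oxazol-2-yl member, and B8-H8 and H8-C6 are about equally far along at the transition state of the 2-furyl member.

What of H7, on its way from N7 to O3? At the transition state of the oxazol-2-yl member, H7-N7 and H7-O3 are about equally far along, and at the transition state of the 2-furyl member, H7-O3 and H7-N7 are about equally far along.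

How do the two hydrogens compare within the oxazol-2-yl member? On the carbon side, at the transition state of the oxazol-2-yl member, H7-O3 is less advanced than H8-C6, and H8-C6 is further along than H7-N7 at the transition state of the oxazol-2-yl member. On the boron side, at the transition state of the oxazol-2-yl member, H7-O3 is less advanced than B8-H8, and B8-H8 is further along than H7-N7 at the transition state of the oxazol-2-yl member.

And between the members? The two members are about the same in the mean share of their change in bond order that the four forming and breaking bonds have made, the share of its change in bond order that H7-O3 has made, the share of its change in bond order that H8-C6 has made, the share of its change in bond order that H7-N7 has made, the share of its change in bond order that B8-H8 has made and the synchronicity, all at the transition state. As for its place on the path, the transition state is early in both members.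

Where does the step end? At the products, the reaction energy in electronic energy between the separate, relaxed molecules of the two sides at ωB97M-V/def2-TZVP//B3LYP-D3(BJ)/def2-SVP in the gas phase for the 2-furyl member, -24.9 kcal/mol, is higher than that for the oxazol-2-yl member, -28.2 kcal/mol.

One look remains, at the barriers from the geometry calculation: the barrier in electronic energy above the separated molecules at B3LYP-D3(BJ)/def2-SVP in the gas phase for the oxazol-2-yl member, -5.5 kcal/mol, is lower than that for the 2-furyl member, -1.7 kcal/mol.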